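For the reaction `COC[C@@H]1C[C@H:2]2[N:7]=[N:3][C@@H:8]1[CH:5]=[N:6]2>>COC[C@@H]1C[CH:2]=[N:6][CH:5]=[CH:8]1.[N:3]#[N:7]`, which bonds change at the labelled atoms, and how high is the barrier of this step?

The methoxymethyl group sits on a ring carbon next to C8, and a methylene group sits next to C2; these two ring carbons are bonded to each other and form a saturated bridge. C2 and C8 are the bridgeheads of the bicycle, and each bears one hydrogen. Two further bridges of two atoms join them. The azo bridge runs from C2 through N7 and N3 to C8, with a double bond between the two nitrogens. The other runs from C2 through N6 and C5 to C8, with a double bond between N6 and C5, and C5 bears one hydrogen. Any two of the three bridges, with the bridgeheads, make a six-membered ring.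

The azo bridge is the part that leaves. C8-N3 breaks and N7-C2 breaks, which frees both nitrogens from the carbon skeleton as the dinitrogen molecule `[N:3]#[N:7]`. Its N3-N7 rises to a triple bond. The bonds of the remaining bridge then rearrange around the two former bridgeheads: C8-C5 rises to a double bond, C2-N6 rises to a double bond, and N6-C5 drops to a single bond. What is left is `COC[C@@H]1C[CH:2]=[N:6][CH:5]=[CH:8]1`, a six-membered ring with one nitrogen, N6, and two double bonds.

Energies are electronic, at B3LYP-D3(BJ)/def2-SVP; the barrier is counted from the minimum at the reactant end of the path; each number in a solvent rests on single points at the gas-phase geometries and is set against the gas phase; 0.5 kcal/mol or less counts as about the same.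

The calculation gives this step a barrier of 7.4 kcal/mol in the gas phase.

The methoxymethyl group stays on its ring carbon on both sides of the reaction.

With the conductor-like model, acetonitrile raises the barrier by 2.0 kcal/mol; toluene raises it by 1.1 kcal/mol.

With SMD, acetonitrile raises the barrier by 2.5 kcal/mol; toluene raises it by 1.2 kcal/mol.

The conductor-like model and SMD lie within 0.5 kcal/mol of each other in the barrier, for each solvent.

The saturated bridge keeps all its bonds from reactant to product.

By charge is meant the IAO charge.

The labelled atoms are the bridgeheads C2 and C8, the azo nitrogens N3 and N7, and C5 and N6 of the other unsaturated bridge; C8-N3 and N7-C2 break, N3-N7 rises to a triple bond, C8-C5 and C2-N6 rise to double bonds, and N6-C5 drops to a single bond.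

At the transition state the labelled atoms bear about as much charge, signs aside, as at the reactant end of the path.

Take 100 steps computed alike whose labelled atoms bear about as much charge, signs aside, at the transition state: acetonitrile in the conductor-like model lowers the barrier in 51 of them, leaves it about the same in 33 and raises it in 16; this step is among the 16 with the higher barrier; in SMD acetonitrile raises this step's barrier.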